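`O=C(C(F)(F)F)[C:7]1=[CH:4][C@H:5](c2ccccc2)[S:8](=O)(=O)[CH2:3]1`

A phenyl group and one hydrogen sit on C5 in `O=C(C(F)(F)F)[C:7]1=[CH:4][C@H:5](c2ccccc2)[S:8](=O)(=O)[CH2:3]1`, and C5 is bonded to S8, the sulfur of a sulfone group that carries two oxygens. S8 is also bonded to C3, a methylene carbon with two hydrogens. C3 is joined to C7, which bears a trifluoroacetyl group: a ketone carbonyl whose other substituent is a trifluoromethyl group. C7 carries no hydrogen and is double-bonded to C4, and C4, with one hydrogen, is bonded to C5. The ring of this cyclic sulfone has five atoms, four carbons and one sulfur. C5 is its one stereogenic centre, and the phenyl group stands directly on that centre, next to the sulfur. In the reaction, C5-S8 breaks and C3-S8 breaks in the same step, and S8 leaves with its two oxygens as the small molecule `O=[S:8]=O`. The remaining carbon chain is the open diene `O=C(C(F)(F)F)[C:7](/[CH:4]=[CH:5]\c1ccccc1)=[CH2:3]`, in which C5-C4 rises to a double bond, drawn in the (Z) form, C7-C3 rises to a double bond, and C4-C7 drops to a single bond. A card (a summary in numbers, counted over reactions of one class) of this reaction's class rests on 34 reactions that we have computed ourselves; each is, as drawn, a cheletropic loss of sulfur dioxide from a 3-sulfolene to a diene; they all start from a 2-methyl-3-sulfolene with a group at position 3, or a 2-phenyl-3-sulfolene with a group at position 3 or 4; for each the path counted is the one that forms the new stereogenic double bond in the (Z) form. Electronic energies throughout, at ωB97M-V/def2-TZVP//B3LYP-D3(BJ)/def2-SVP in the gas phase; barriers are measured from the minimum at the reactant end of the path. 33.0 kcal/mol is the card's median barrier, and 31.9 kcal/mol to 37.2 kcal/mol holds eight of ten of its barriers. How far the median of the others carries as an estimate, the members show: left out in turn and given it, they are missed by 1.5 kcal/mol on the mean; for 74% of them it lies within two kcal/mol. The other members' median gives this reaction 32.9 kcal/mol. Calculated, this reaction's barrier is 33.4 kcal/mol. This barrier lies inside the span in which eight of ten of the card's barriers lie. 0.5 kcal/mol too low: so the estimate came out, a miss smaller than the card's mean error of 1.5 kcal/mol. For the two breaking bonds the card keeps two counts: one of the shorter and one of the longer in each reaction; at the saddle point, for the shorter breaking bond (C3-S8 here) the card's middle eight tenths run from 2.17 Å to 2.29 Å, the card's estimate is 2.21 Å, the calculated length 2.21 Å; for the longer breaking bond (C5-S8 here) the card's middle eight tenths run from 2.36 Å to 2.52 Å, the card's estimate is 2.41 Å, the calculated length 2.56 Å.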